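Let us put the step on the board and look at it for a while: `C(CO)(c1ccccc1)([C@H]([C@@:3](OCC(F)(F)F)([O-:6])[NH+:10]1CCCC1)Oc1nc(cc(n1)C)C)c1ccccc1.c1[c:8](=[O:5])[nH:11]ccc1>>FC(F)(CO[C@:3]([C@@H](C(c1ccccc1)(c1ccccc1)CO)Oc1nc(C)cc(n1)C)([OH:6])[N:10]1CCCC1)F.c1[n:11][c:8](ccc1)[OH:5]`. On seeing these structures the forecaster thought that the charge-separated reactant should be very high in energy in the gas phase. It reasoned that neutralising the charges should be strongly downhill, and that the barrier should therefore be small. The forecaster expected thermal corrections to flatten such proton motions as well.

The change drawn is a proton relay by way of 2-pyridone that turns a zwitterionic tetrahedral adduct into the neutral one.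

Let us read the drawing slowly. In the substrate, C3 carries O6, which bears the negative charge, and N10, which bears the positive charge and H10. In the pyridone, the ring nitrogen N11 bears H11, and C8 bears O5. In the products O6 bears the former H11, O5 bears the former H10, and neither nitrogen has its proton any more; the substrate's two formal charges are gone. So two bonds break, N10-H10 and N11-H11, and two form, O6-H11 and H10-O5.

Which of the two breaking bonds is stretched further at the saddle point? The forecaster reasoned that the oxide should be the strongest driving partner, so that H11 should move furthest. The forecaster pictured N11-H11 as clearly stretched beyond a normal length. It expected H10 to stay behind, because O5 should become a good acceptor only as N11 loses its proton. It expected N10-H10 to be the less stretched of the two.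

Three quantities are now on the board to be checked: the barrier and the lengths of N10-H10 and N11-H11 in the transition structure. We turn to the calculation.

Energies and geometries stem from OrbMol v2 (a neural network potential). The zero is the minimum at the start of the path, in gas-phase free energy (Grimme's treatment of low modes, 298 K, 1 atm); in that minimum the molecules form a single complex.

We begin with the energy of the step as a whole. The step comes with a reaction energy that comes to 0.6 kcal/mol from the first minimum to the last, the products staying together as one complex. At this level and from this zero, the forecaster's guess of a strongly downhill step does not hold. For the saddle point itself, the calculation gives a barrier of 2.4 kcal/mol. The blind guess of 3.0 kcal/mol for the barrier lies 0.6 kcal/mol over the calculated value. Only one starting arrangement and conformer of the partners was followed.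

Now the geometry of that saddle point, bond by bond. GFN2-xTB gave the Wiberg bond orders. We take the two bonds that form. O6-H11 at the saddle, 1.15 Å, is shorter than H10-O5, 1.49 Å. In the product the optimised structure shows O6-H11 measuring 0.99 Å at the path's product end and H10-O5 at 1.01 Å at the path's end. Back at the transition state, the same pair carries an O6-H11 bond order of 0.51 at the transition state and an H10-O5 bond order of 0.19. C3 and C8 each hold an oxygen, and the saddle point has a C3-O6 bond order of 1.12 and an O5-C8 bond order of 1.39.

We come to the two bonds that break, with an N10-H10 bond order of 0.70 and an N11-H11 bond order of 0.36. On the side of N10, the calculation finds N10-H10 at 1.04 Å at the path's start and N10-H10 at 1.09 Å at the transition state. The guess of 1.20 Å for N10-H10 is 0.11 Å longer than the calculated value. The pyridone's side shows N11-H11 measuring 1.05 Å at the reactant end and N11-H11 at 1.36 Å in the transition state. The guess of 1.30 Å for N11-H11 is 0.06 Å shorter than the calculated value. The potential approximates ωB97M-V/def2-TZVPD. The energy of the saddle point was lowered by three tenths of a kcal/mol, a correction fitted to DFT on steps of this kind.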